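What can be read off the drawing before any energy is asked for? The reactant `O=[C:3]1[CH2:2][CH2:9][C@@H:6]1OC(F)(F)F` is a four-membered ring. C3 is the carbonyl carbon. On one side it is joined to the methylene C2, on the other to C6, the ring carbon that bears the trifluoromethoxy group. C9 is the second methylene and closes the ring between C2 and C6. The products are `[CH2:2]=[C:3]=O` and `[CH2:9]=[CH:6]OC(F)(F)F`. To reach them, C2-C9 breaks and C6-C3 breaks. Within the two fragments, C2-C3 rises to a double bond and C9-C6 rises to a double bond.

What would one say from these structures alone? A forecaster reasoned that the substituents should decide the sequence. It reasoned that stretching the bond between the carbonyl carbon and the oxygen-bearing carbon would put cation-like character beside the ether oxygen and, mistakenly, enolate-like character at the carbonyl end, which such a cleavage would in fact leave acyl-anion-like. The forecaster thought that the bond between the two methylenes would have no such pairing. It therefore expected C6-C3 to change before C2-C9, and it expected the path to run in two stages over one saddle. The forecaster argued that the saddle would already carry much of the charge separation and of the cleavage, so it expected a late transition state. For the height, the forecaster reasoned that the polar help should bring the barrier down, and it thought that the trifluoromethyl group would limit that help.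

Before any of this is tested, two conventions have to be fixed. On energies, the level is B3LYP-D3(BJ)/def2-SVP in the gas phase and the energies are given in electronic energy, unless something else is named; a barrier is counted from the minimum at the reactant end of the path. On bonds, by bond order is meant the Wiberg bond order in the IAO basis.

Where do the two ring bonds stand at the start of the stretch that matters? In the calculation, 2% into the stretch of the path in which the bonds change, the electronic energy at B3LYP-D3(BJ)/def2-SVP in the gas phase stands at 18.2 kcal/mol above the minimum at the reactant end of the path; C2-C9 is 1.79 Å long (bond order 0.90), C6-C3 is 1.55 Å long (0.90).

The next thing to look at is the top of the profile, and the same two bonds there. At that place, 56% into that stretch the energy stands at 52.3 kcal/mol; C2-C9 is 2.46 Å long (bond order 0.35), C6-C3 is 1.78 Å long (0.56).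

How are the two cleavages placed relative to each other at the top? At the transition state, C6-C3 is less advanced than C2-C9. Does that fix a sequence for the whole path? The blind forecast that C6-C3 would change before C2-C9 along the path has the numbers leaning against it: they put C2-C9 ahead, though not by enough on every measure for a firm call.

Then the shape of the profile: the forecast that the path would run in two stages does not hold: the path has a single stage.

Where on the way does the top lie? As to position, the forecast that the transition state would be late does not hold: judged by how far the bond changes have come, the transition state is central.

How high is it? The optimised path has a 52.3 kcal/mol barrier in electronic energy above the minimum at the reactant end of the path at B3LYP-D3(BJ)/def2-SVP in the gas phase. A sceptic asks for a second opinion on the same geometries, and this comes out as a 56.9 kcal/mol barrier in electronic energy above the minimum at the reactant end of the path at ωB97M-V/def2-TZVP//B3LYP-D3(BJ)/def2-SVP in the gas phase. Set against the path's own value, the blind forecast of 47.0 kcal/mol for the barrier in electronic energy above the minimum at the reactant end of the path at B3LYP-D3(BJ)/def2-SVP in the gas phase lies 5.3 kcal/mol under the calculated value.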